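The bonds are the same on both sides of this step, and start and end are drawn alike. Here is the molecule, a methylpyridine ring and a sulfonylphenyl ring on an imidazole core: `CS(=O)(=O)c1c[cH:2][c:10](-[n:4]2cn[c:1]([Cl:9])[c:6]2-[c:11]2[c:5]([CH3:12])ccn[cH:8]2)[cH:3]c1`. The moving part is C11-C6, the single bond from the pyridine ring to the imidazole ring. Behind both geometries and energies stands a neural network potential, OrbMol v2. Now the neighbours of that bond, read off the drawing. Next to the axis, C1 bears a chlorine, N4 bears an aryl ring, C5 bears a methyl group and C8 bears a hydrogen. The motion is a turn about the bond that joins two aromatic rings, by way of the flat form. Going through the plane brings C5 past N4 and C8 past C1.

The forecaster took the methylpyridine ring as the turning part and saw that its imidazole carbon C6 had neighbours on both sides, the large sulfonylphenyl ring on N4 and the chlorine on C1. The methyl and the aryl ring on N4 could not share a plane, and conjugation between the rings was too weak to resist that, so the pyridine was pictured standing almost perpendicular to the imidazole, leaning a little toward the chlorine on its hydrogen side. The ring on N4 was expected to be strongly twisted too, probably in a loose face-to-edge stack with the pyridine. The forecaster judged this flat passage the harder of the possible routes, as it drove the methyl on C5 into the ipso carbon C10 while H8 pressed on the chlorine. Some relief seemed available: the five-membered ring splayed its outer bonds apart, the aryl ring could turn fully edge-on to the methyl, and the bonds could bend in plane. Even so, methyl against aryl looked like a serious clash, and the hydrogen-chlorine contact added its share. The conjugation regained at planarity was thought to offset only a little of that cost, and the forecaster committed to a firm figure on this basis.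

Now the calculation, starting with the shape. The twist about C11-C6 moves from about 60° through 14° at the top of the barrier to about 60°. The guess for the twist at the start, 73°, lay about 13° too wide. At the top of the barrier the dihedral angle C5-C11-C6-C1 comes to 173°. The sulfonylphenyl ring carries its methylsulfonyl group at the far end from C10. The group joined through N4-C10 turns as well. Then the contacts, edge by edge. On the edge where C5 faces N4, the closest contact at the top of the barrier is H12···C3 at 2.47 Å. On the edge where C8 faces C1, the closest contact at the top of the barrier is H8···Cl9 at 2.32 Å. Next, the bond angle and the axis itself. The angle C8-C11-C6 reads 115° at the top of the barrier, against 119° in the starting form and 119° in the final form. C11-C6 is 1.47 Å in the starting form, 1.49 Å at the top of the barrier and 1.47 Å in the final form. The potential was built to copy ωB97M-V in def2-TZVPD. With the shape in hand, the energy comes next. Barriers count from the starting form, in gas-phase electronic energy. The computation finds a 21.6 kcal/mol barrier for this passage. The path was followed from a single starting conformer. The forecast of 18.0 kcal/mol for the barrier turned out 3.6 kcal/mol too low. End minus start is 0.0 kcal/mol, too little to call one the lower. Last line for these notes. Only this passage was computed, not the one that brings C5 past C1.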